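As drawn, `C[S-:9]` carries its negative charge on S9, whose only other neighbour is a methyl group. In `C1CC[CH:7]([Br:8])C1` the carbon C7 holds Br8 and one hydrogen, and its two remaining neighbours are methylene groups of a five-membered ring. The products are `C[S:9][CH:7]1CCCC1` and `[Br-:8]`. S9-C7 forms and C7-Br8 breaks, and the formal charge passes from sulfur to bromine.

From these structures the forecaster reasoned that a soft, polarizable sulfur anion would be well suited to a carbon bearing a soft leaving group. It reasoned further that the polar aprotic continuum would leave the anion reactive. Against this, the two ring carbons next to C7 were expected to hamper the approach from the rear and to add to the barrier. The forecaster thought that the ring could flatten at C7 without great cost. For the reaction energy, the forecaster argued that the new bond to sulfur should be the stronger of the two bonds exchanged, and that the charge would rest well on the larger halide.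

A convention is needed ahead of any energy: unless something else is named, an energy here is an electronic energy at ωB97M-V/def2-TZVP on geometries from B3LYP-D3(BJ)/ma-def2-SVP (with p functions on hydrogen) in a conductor-like polarizable continuum model of acetonitrile, and a barrier is counted from the separated molecules; the geometries were optimised in that medium too. For the saddle point of this substitution the calculation finds a barrier of 11.1 kcal/mol in electronic energy above the separated molecules at ωB97M-V/def2-TZVP//B3LYP-D3(BJ)/ma-def2-SVP (with p functions on hydrogen) in a conductor-like polarizable continuum model of acetonitrile. On the height of that saddle point, the blind forecast of 12.0 kcal/mol for the barrier in electronic energy above the separated molecules at ωB97M-V/def2-TZVP//B3LYP-D3(BJ)/ma-def2-SVP (with p functions on hydrogen) in a conductor-like polarizable continuum model of acetonitrile was 0.9 kcal/mol too high, which counts as a hit. The blind forecast of -20.0 kcal/mol for the reaction energy in electronic energy between the separate, relaxed molecules of the two sides at ωB97M-V/def2-TZVP//B3LYP-D3(BJ)/ma-def2-SVP (with p functions on hydrogen) in a conductor-like polarizable continuum model of acetonitrile was 18.8 kcal/mol too high.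

The same saddle point can be quoted in other kinds of energy. Zero-point energy is the vibrational energy that a molecule keeps even in its ground vibrational state. With it included, the climb appears as a barrier of 10.6 kcal/mol in electronic energy with zero-point energy above the separated molecules at ωB97M-V/def2-TZVP//B3LYP-D3(BJ)/ma-def2-SVP (with p functions on hydrogen) in a conductor-like polarizable continuum model of acetonitrile. The thermal terms then lead to a barrier of 11.0 kcal/mol in enthalpy above the separated molecules at ωB97M-V/def2-TZVP//B3LYP-D3(BJ)/ma-def2-SVP (with p functions on hydrogen) in a conductor-like polarizable continuum model of acetonitrile. The next kind in the series is the free energy, where the result is a barrier of 19.4 kcal/mol in free energy (harmonic, 1 atm) above the separated molecules at ωB97M-V/def2-TZVP//B3LYP-D3(BJ)/ma-def2-SVP (with p functions on hydrogen) in a conductor-like polarizable continuum model of acetonitrile. A different handling of the low modes yields a barrier of 20.7 kcal/mol in free energy (low modes after Grimme, 1 atm) above the separated molecules at ωB97M-V/def2-TZVP//B3LYP-D3(BJ)/ma-def2-SVP (with p functions on hydrogen) in a conductor-like polarizable continuum model of acetonitrile. With the harmonic treatment and the other standard state, the computed value is a barrier of 17.5 kcal/mol in free energy (harmonic, 1 M) above the separated molecules at ωB97M-V/def2-TZVP//B3LYP-D3(BJ)/ma-def2-SVP (with p functions on hydrogen) in a conductor-like polarizable continuum model of acetonitrile.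

There remains the choice of functional on unchanged geometries: keeping the structures of the saddle point and of the minima on both sides as B3LYP-D3(BJ)/ma-def2-SVP (with p functions on hydrogen) gave them, the barrier in electronic energy above the separated molecules in a conductor-like polarizable continuum model of acetonitrile is 7.4 kcal/mol at B3LYP-D3(BJ)/ma-def2-SVP (with p functions on hydrogen), 11.1 kcal/mol at M06-2X/def2-TZVP, 9.2 kcal/mol at PBE0-D3(BJ)/def2-TZVP, 12.3 kcal/mol at ωB97X-D/def2-TZVP and 11.1 kcal/mol at ωB97M-V/def2-TZVP.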